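`C[C:4](C)=[S+:2][O-:1].c1cncc([C:9]#[CH:7])c1`

Two methyl groups sit on C4, the carbon of `C[C:4](C)=[S+:2][O-:1]`, and its neighbour S2 bears O1. In `c1cncc([C:9]#[CH:7])c1`, C7 at the end of the triple bond carries one hydrogen, and C9 carries the pyridine ring. Written out, the step is `C[C:4](C)=[S+:2][O-:1].c1cncc([C:9]#[CH:7])c1>>C[C:4]1(C)[S:2][O:1][C:9](c2cccnc2)=[CH:7]1`.

As drawn, from left to right, this step is a 1,3-dipolar cycloaddition of a sulfine (a thiocarbonyl oxide) to an alkyne.

C4-C7 and O1-C9 are the two new bonds, and C4-S2 drops to a single bond. The triple bond C7-C9 ends as the double bond of the new ring. The product `C[C:4]1(C)[CH:7]=[C:9](c2cccnc2)[O:1][S:2]1` holds a five-membered ring made of C4, S2, O1, C9 and C7.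

How hard should this be? The forecaster expected the two methyl groups on C4 to raise the barrier as that carbon pyramidalized. The forecaster thought the electron-poor pyridine ring would give the alkyne only modest activation. The forecaster expected a moderately matched pair of partners and no fast reaction. Over the whole step the forecaster reasoned that trading two pi bonds for two new sigma bonds should release energy. The forecaster expected the weak sulfur-oxygen single bond and the sulfur-carbon bond to a quaternary centre to reduce that gain.

Now for the calculation. For the energies below, the level is ωB97M-V/def2-TZVP//B3LYP-D3(BJ)/def2-SVP in the gas phase and the energies are given in electronic energy, unless something else is named; a barrier is counted from the separated molecules. At the saddle point the reacting atoms form a ring of five atoms. The calculation gives this step a barrier of 22.8 kcal/mol in electronic energy above the separated molecules at ωB97M-V/def2-TZVP//B3LYP-D3(BJ)/def2-SVP in the gas phase. Concerning the height of the climb, the blind forecast of 21.0 kcal/mol for the barrier in electronic energy above the separated molecules at ωB97M-V/def2-TZVP//B3LYP-D3(BJ)/def2-SVP in the gas phase came out 1.8 kcal/mol too low, which counts as a hit.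

Side by side, the barrier in electronic energy above the separated molecules in the gas phase, always with the saddle point and the minima on both sides as optimised at B3LYP-D3(BJ)/def2-SVP, comes to 12.2 kcal/mol at B3LYP-D3(BJ)/def2-SVP, 19.8 kcal/mol at B3LYP/6-31G(d), 11.6 kcal/mol at B3LYP-D3(BJ)/6-31G(d), 18.9 kcal/mol at PBE0-D3(BJ)/def2-TZVP and 22.8 kcal/mol at ωB97M-V/def2-TZVP. For the first comparison, in electronic energy in the gas phase, the change from B3LYP-D3(BJ)/def2-SVP to B3LYP/6-31G(d)//B3LYP-D3(BJ)/def2-SVP raises the barrier, counted from the separated molecules, by 7.5 kcal/mol. Putting the dispersion term back on the small basis gives the second: in electronic energy in the gas phase, the change from B3LYP-D3(BJ)/def2-SVP to B3LYP-D3(BJ)/6-31G(d)//B3LYP-D3(BJ)/def2-SVP moves the barrier, counted from the separated molecules, by 0.6 kcal/mol, which counts as about the same. Then comes the third comparison: in electronic energy in the gas phase, the change from B3LYP-D3(BJ)/def2-SVP to PBE0-D3(BJ)/def2-TZVP//B3LYP-D3(BJ)/def2-SVP raises the barrier, counted from the separated molecules, by 6.6 kcal/mol.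

The solvent models come last. Going from the gas phase to a conductor-like polarizable continuum model of acetonitrile at B3LYP-D3(BJ)/def2-SVP, in electronic energy, raises the barrier, counted from the separated molecules, by 3.3 kcal/mol. With a second model of that solvent, going from the gas phase to the SMD (solvation model based on density) continuum model of acetonitrile at B3LYP-D3(BJ)/def2-SVP, in electronic energy, raises the barrier, counted from the separated molecules, by 2.8 kcal/mol. Going from the gas phase to a conductor-like polarizable continuum model of toluene at B3LYP-D3(BJ)/def2-SVP, in electronic energy, raises the barrier, counted from the separated molecules, by 1.8 kcal/mol. The other model of that second solvent completes the set: going from the gas phase to the SMD (solvation model based on density) continuum model of toluene at B3LYP-D3(BJ)/def2-SVP, in electronic energy, raises the barrier, counted from the separated molecules, by 1.8 kcal/mol.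

What remains is where the step leads. The path ends with a reaction energy of -42.9 kcal/mol in electronic energy between the minima at the two ends of the path at ωB97M-V/def2-TZVP//B3LYP-D3(BJ)/def2-SVP in the gas phase. The geometry's own level gives a reaction energy of -51.0 kcal/mol in electronic energy between the minima at the two ends of the path at B3LYP-D3(BJ)/def2-SVP in the gas phase. The two sides also show a reaction energy of -48.8 kcal/mol in electronic energy between the separate, relaxed molecules of the two sides at ωB97M-V/def2-TZVP//B3LYP-D3(BJ)/def2-SVP in the gas phase. On the energy of the whole step, the blind forecast of -38.0 kcal/mol for the reaction energy in electronic energy between the separate, relaxed molecules of the two sides at ωB97M-V/def2-TZVP//B3LYP-D3(BJ)/def2-SVP in the gas phase came out 10.8 kcal/mol too high.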